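On seeing `c1ccccc1-c1oc(COc2[c:1](c(n(-c3ccccc3)nc2)=O)[Cl:3])nn1.c1[c:5]([O-:7])cccc1>>c1cc(-c2nnc(COc3cnn(-c4ccccc4)c(=O)[c:1]3[O:7][c:5]3ccccc3)o2)ccc1.[Cl-:3]`, the forecaster thought that the bare phenoxide should be only a moderately strong nucleophile, with its charge spread into its ring. What happens here is an attack by an anion on an aromatic carbon that carries a halogen. The forecaster reasoned that the neighbouring carbonyl group and the chlorine should make C1 more electrophilic by induction. It judged the activation to be imperfect. The forecaster argued that addition at C1 would push charge towards the alkoxy-bearing carbon and on through the carbon-nitrogen double bond to the ring nitrogen. It reasoned that the alkoxy group should donate into that very position, and that the barrier should rise somewhat on this account. The oxadiazole and the phenyl on nitrogen were expected to help only weakly. The forecaster expected any addition intermediate to be shallow or absent with so good a leaving group as chloride. It pictured a single transition state in which C1-O7 would be largely formed and C1-Cl3 noticeably stretched but unbroken. It concluded that the imperfect activation should weigh on the free energy barrier.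

The drawn substrate `c1c(-n2ncc([c:1](c2=O)[Cl:3])OCc2nnc(-c3ccccc3)o2)cccc1` has a six-membered ring with two adjacent nitrogen atoms, and one of them carries a phenyl group. The phenoxide `c1c[c:5](ccc1)[O-:7]` bears its formal negative charge on O7. In the product `c1cc[c:5](cc1)[O:7][c:1]1c(n(ncc1OCc1nnc(o1)-c1ccccc1)-c1ccccc1)=O`, O7 bridges C1 and C5, and `[Cl-:3]` is the second product. As drawn, C1-O7 forms and C1-Cl3 breaks.

From here on, gas-phase free energy (Grimme's treatment of low modes, 1 atm and 298 K) is meant, counted from the partners' complex, save where noted. The neural network potential OrbMol v2 produced both geometries and energies. Overall this step has a reaction energy of -22.5 kcal/mol from start to end of the path, where the products lie together as one complex. The climb comes out as a 15.1 kcal/mol barrier. The blind forecast of 16.0 kcal/mol for the barrier was 0.9 kcal/mol too high. One initial conformer stands behind the barrier.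

The bonds that change come next. Bond orders (Wiberg) and charges are those of GFN2-xTB. In the product the calculation finds C1-O7 measuring 1.37 Å at the path's end. The saddle point has C1-O7 with a bond order of 0.50 in the transition state and C1-O7 measuring 1.78 Å at the transition state. The guess of 1.87 Å for C1-O7 proved 0.09 Å too long. On the phenoxide side, the optimised structure has C5-O7 with a bond order of 1.16. Between the two partners, the phenoxide has given up charge at the saddle point, and the substrate has taken up charge at the transition state.

The carbon-chlorine bond remains. The reactant shows C1-Cl3 at 1.71 Å at the start of the path. The saddle point has C1-Cl3 with a bond order of 0.95 in the transition structure and C1-Cl3 measuring 1.75 Å at the transition state. The guess of 1.98 Å for C1-Cl3 ended up 0.23 Å too long. The potential approximates ωB97M-V in def2-TZVPD. A correction fitted to DFT on related steps lowered the energy of the saddle point by three tenths of a kcal/mol.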